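What does the transition state of the step `N#Cc1cccc([C:9]#[N+:5][O-:1])c1.CS[C:6]#[C:8]C>>CS[c:6]1[o:1][n:5][c:9](-c2cccc(C#N)c2)[c:8]1C` look like, and how high does it lie?

The forecaster could see the structures and the bonds that change; it could see no number of the calculation. As drawn, from left to right, this step is a 1,3-dipolar cycloaddition of a nitrile oxide to an alkyne. Partner A is `N#Cc1cccc([C:9]#[N+:5][O-:1])c1`, which bears O1, N5 and C9, and partner B is `C[C:8]#[C:6]SC`, which bears C6 and C8. In partner A the atoms C9, N5 and O1 stand in a chain, and the aryl ring on C9 carries a cyano group. In partner B the two carbons of the triple bond are C8, which carries the methyl group, and C6, which carries the methylthio group. Two bonds form, C9-C8 and O1-C6. The product holds a five-membered ring of O1, N5, C9, C8 and C6.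

The forecaster reasoned that two molecules joining would pay an entropic price on top of the enthalpic climb. It thought that the cyano group and the methylthio group should narrow the gap between the orbitals of the two molecules and make the step slightly faster than the unsubstituted case. The forecaster expected C9 to act as the better electrophile and C8 to be the nucleophilic end of the alkyne, so that C9-C8 should be the shorter of the two new contacts. The forecaster concluded that both new bonds would still be long and both triple bonds only partly deformed, and that the transition state would be early.

Now the calculation, starting with the geometry. The optimised transition state has C9-C8 measuring 1.96 Å at the transition state. The forecast of 2.20 Å for C9-C8 was 0.24 Å too long. The oxygen end of the ring comes with O1-C6 measuring 3.43 Å. The forecast of 2.45 Å for O1-C6 was 0.98 Å too short. For comparison, the product end of the path has C9-C8 measuring 1.44 Å at the product end of the path and O1-C6 measuring 1.35 Å.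

How far have the bonds come? By bond order is meant the Wiberg bond order in the IAO basis, by charge the IAO charge, at B3LYP-D3(BJ)/def2-SVP. The transition state has C9-C8 with a bond order of 0.40 at the transition state and O1-C6 with a bond order of 0.11. Among the bonds already present in the partners, the same structure has N5-O1 with a bond order of 1.41, C9-N5 with a bond order of 1.97 and C8-C6 with a bond order of 2.32. C9-C8 has covered 33% of the way to its product bond order, and O1-C6 has covered 9% of the way to its product bond order. On average the two forming bonds stand at 21% of their change in bond order. The blind forecast that the transition state would be early holds: this is an early transition state.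

As for the sequence, along the path O1-C6 lags behind C9-C8. The structure has a synchronicity of 0.44 at the transition state. The path runs in two stages through a single transition state, with no minimum between them. Between the two molecules, partner A has taken up 0.18 e of charge at the transition state, and partner B has given up 0.18 e of charge at the transition state.

The energies come next. For these, energies are given in free energy (harmonic, 1 atm) at ωB97M-V/def2-TZVP//B3LYP-D3(BJ)/def2-SVP in the gas phase and a barrier is counted from the separated molecules, unless something else is named. The electronic balance at the saddle point has three terms. The 15.2 kcal/mol of electronic energy to distort partner A, the 8.6 kcal/mol of electronic energy to distort partner B and the electronic interaction energy of -14.0 kcal/mol between them add up to the barrier of 9.8 kcal/mol in electronic energy above the separated molecules at B3LYP-D3(BJ)/def2-SVP in the gas phase. The step as a whole comes with a reaction energy of -64.2 kcal/mol at ωB97M-V/def2-TZVP//B3LYP-D3(BJ)/def2-SVP in the gas phase, in free energy (harmonic, 1 atm), between the separate, relaxed molecules of the two sides. The climb itself comes out as a 32.8 kcal/mol barrier at ωB97M-V/def2-TZVP//B3LYP-D3(BJ)/def2-SVP in the gas phase, in free energy (harmonic, 1 atm), above the separated molecules. The blind forecast of 22.0 kcal/mol for the barrier in free energy (harmonic, 1 atm) above the separated molecules at ωB97M-V/def2-TZVP//B3LYP-D3(BJ)/def2-SVP in the gas phase was 10.8 kcal/mol too low.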